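The azide `CC[N:4]=[N+:3]=[N-:7]` carries an ethyl group on N4, the nitrogen at one end of its chain of three. N3 stands in the middle with the formal positive charge, and N7 at the other end bears the formal negative charge and no substituent. The alkyne `Clc1ccc([C:5]#[CH:1])cc1` is terminal: C1 bears a hydrogen, and C5 bears the chlorophenyl ring. Each molecule thus brings two unlike ends to the encounter, and two ends can meet two ends in two ways.

Which bonds does each way make? One way joins the substituted carbon to the substituted nitrogen: `CC[N:4]=[N+:3]=[N-:7].Clc1ccc([C:5]#[CH:1])cc1>>CC[n:4]1[n:3][n:7][cH:1][c:5]1-c1ccc(Cl)cc1`. There N4-C5 forms and N7-C1 forms, and the product `CCn1nncc1-c1ccc(Cl)cc1` has the chlorophenyl ring on the ring carbon bonded to the ethyl-bearing nitrogen. The other way joins the substituted carbon to the terminal nitrogen: `CC[N:4]=[N+:3]=[N-:7].Clc1ccc([C:5]#[CH:1])cc1>>CC[n:4]1[n:3][n:7][c:5](-c2ccc(Cl)cc2)[cH:1]1`. There N4-C1 forms and N7-C5 forms, and the product `CC[n:4]1[cH:1][c:5](-c2ccc(Cl)cc2)[n:7][n:3]1` has the chlorophenyl ring on the carbon bonded to N7. Each product holds a ring of five atoms, three nitrogens and two carbons. The two paths differ in the pairing of the ends.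

What should the structures alone say about this choice? The forecaster mistook N4 for the electrophilic end of the azide and N7 for the nucleophilic end, whereas in an azide the substituted nitrogen is the nucleophilic end and the terminal nitrogen the electrophilic one. It reasoned that the largest frontier-orbital amplitude of the alkyne would sit on C1. The forecaster argued that each pairing would satisfy one of the two frontier interactions, and that neither would clearly dominate with a mildly electron-poor ring. The forecaster thought that bringing the aryl-bearing C5 onto the ethyl-bearing N4 would nudge that path up. It thought that the alignment of N7 with C1 would push the other way. The forecaster judged that these effects would largely cancel for a group as small as ethyl. The forecaster expected that the two barriers would be effectively equal, with a slight gap between them.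

The level is ωB97M-V/def2-TZVP//B3LYP-D3(BJ)/def2-SVP in the gas phase, the energies are given in electronic energy and a barrier is counted from the separated molecules, unless something else is named. On the heights of the two saddle points, the blind forecast that the two barriers would come out about the same does not hold: the barrier in electronic energy above the separated molecules at ωB97M-V/def2-TZVP//B3LYP-D3(BJ)/def2-SVP in the gas phase on the substituted carbon at terminal nitrogen path, 19.9 kcal/mol, is higher than that on the substituted carbon at substituted nitrogen path, 18.3 kcal/mol. The blind forecast of 0.6 kcal/mol for the gap between the two barriers in electronic energy above the separated molecules at ωB97M-V/def2-TZVP//B3LYP-D3(BJ)/def2-SVP in the gas phase came out 1.0 kcal/mol too small.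

For the fork itself, the substituted carbon at substituted nitrogen path is favoured over the substituted carbon at terminal nitrogen path, of the paths computed; the barrier in electronic energy above the separated molecules at ωB97M-V/def2-TZVP//B3LYP-D3(BJ)/def2-SVP in the gas phase of the substituted carbon at substituted nitrogen path lies 1.6 kcal/mol below that of the substituted carbon at terminal nitrogen path.

What do the two saddle points look like? At each of them the reacting atoms form a ring of five atoms. The bond orders are of Wiberg's kind, in the IAO basis, at B3LYP-D3(BJ)/def2-SVP. With that measure in hand, the next question is how far each path has travelled when it reaches its saddle point. The transition state is early in both paths, and the two paths are about the same in the mean share of their change in bond order that the two forming bonds have made and the synchronicity, all at the transition state.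

Now the distances in each structure, one path at a time. Take the path that joins C5 to N4. N4-C5 at the transition state of the substituted carbon at substituted nitrogen path, 2.23 Å, is longer than N7-C1, 2.13 Å. By the change in bond order, at the transition state of the substituted carbon at substituted nitrogen path, N7-C1 and N4-C5 are about equally far along.

The other path joins C5 to N7. N7-C5 at the transition state of the substituted carbon at terminal nitrogen path, 2.28 Å, is longer than N4-C1, 2.14 Å. On that same measure, N4-C1 and N7-C5 are about equally far along at the transition state of the substituted carbon at terminal nitrogen path.

What of the two products at the end of these paths? The reaction energy in electronic energy between the separate, relaxed molecules of the two sides at ωB97M-V/def2-TZVP//B3LYP-D3(BJ)/def2-SVP in the gas phase on the substituted carbon at substituted nitrogen path, -74.3 kcal/mol, is higher than that on the substituted carbon at terminal nitrogen path, -76.2 kcal/mol.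

How do the two barriers stand at the level that supplied the geometries? The barrier in electronic energy above the separated molecules at B3LYP-D3(BJ)/def2-SVP in the gas phase on the substituted carbon at terminal nitrogen path, 14.5 kcal/mol, is higher than that on the substituted carbon at substituted nitrogen path, 12.7 kcal/mol.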